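At the reactant end of the path, each of the two partners has its bonds as drawn. The first, `[O-:2][O+:8]=[C:6]1CCC1`, is built on a four-membered carbon ring. One ring carbon, C6, carries O8, and O8 carries O2 at the end of the chain; as drawn, O8 bears a formal positive charge and O2 a formal negative one. The second partner, `[OH:7]Cc1ccc(Br)cc1`, is an alcohol: its O7 bears H7 and is joined through a methylene carbon to a benzene ring that carries a bromine. With labels on the reacting atoms, the step as drawn is `C1C[C:6](=[O+:8][O-:2])C1.Brc1ccc(C[OH:7])cc1>>Brc1ccc(C[O:7][C:6]2([O:8][OH:2])CCC2)cc1`.

The step drawn here, read from left to right, is an addition of the O-H bond of a single water or alcohol molecule across a carbonyl oxide, computed in the gas phase.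

Set the two sides against each other. Two bonds form, C6-O7 and O2-H7, and one breaks, O7-H7. H7 passes from O7 to O2, and O7 is bound to C6 on the right-hand side. C6-O8 drops to a single bond, and the formal charges on O8 and O2 are gone. C6 then holds four single bonds: to two ring carbons, to O7 and to O8. The four-membered ring and the bromine-bearing benzene ring are drawn alike on both sides. The structures alone leave open where the transition state stands and how the changes in O2-H7 and O7-H7 are spaced along the path.

Two conventions apply to the numbers below. Unless something else is named, barriers are counted from the complex of the two partners and given in electronic energy, in the gas phase, at B3LYP-D3(BJ)/def2-SVP. Further, the bond orders are of Wiberg's kind, in the IAO basis and the charges are IAO charges.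

Take the bonds at H7, the atom that changes partners, and C6-O7 beside them: the point at 25% of the stretch of the path in which the bonds change has an electronic energy at B3LYP-D3(BJ)/def2-SVP in the gas phase of 9.0 kcal/mol above the complex of the two partners, with 2.12 Å for C6-O7 (bond order 0.23), 1.45 Å for O2-H7 (0.27), 1.07 Å for O7-H7 (0.61).

Where does the transition state lie? 29% of the stretch of the path in which the bonds change lies before the transition state. How far have the forming and breaking bonds come at that point? Early or late is judged here by the bond orders: on average the three forming and breaking bonds have come 26% of their way at the transition state (early under 40%, late over 60%), which makes it early; the place on the way, in per cent of the stretch, is a second measure. How high does the path climb? The calculation gives a 9.2 kcal/mol barrier at B3LYP-D3(BJ)/def2-SVP in the gas phase, in electronic energy, above the complex of the two partners, and beside it stands a 9.2 kcal/mol barrier at ωB97M-V/def2-TZVP//B3LYP-D3(BJ)/def2-SVP in the gas phase, in electronic energy, above the complex of the two partners.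

Do O2-H7 and O7-H7 change together or one after the other? Along the path O2-H7 and O7-H7 change together, and O2-H7 and O7-H7 are about equally far along at the transition state. Across the stretch, O2-H7 reaches half of its change at 37% of the stretch of the path in which the bonds change, and O7-H7 reaches half of its change at 37% of that stretch. And C6-O7? C6-O7 reaches half of its change at 42% of that stretch. In the computed path, along the path the bonds change in one stage.

Then the eye turns to O2-H7 and C6-O7: the point at 50% of the stretch of the path in which the bonds change has an electronic energy at B3LYP-D3(BJ)/def2-SVP in the gas phase of 0.6 kcal/mol above the complex of the two partners, with 1.92 Å for C6-O7 (bond order 0.55), 1.02 Å for O2-H7 (0.67), 1.50 Å for O7-H7 (0.21).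

From the point at 50% of that stretch the energy has 28.3 kcal/mol yet to fall to the minimum at the product end of the path. For the step as a whole, the computed figure is a -27.7 kcal/mol reaction energy at B3LYP-D3(BJ)/def2-SVP in the gas phase, in electronic energy, between the minima at the two ends of the path.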